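`C=CC[N:7]=[N+:1]=[N-:2].C[C:6]#[C:9]c1ccco1`

Both reactions use the same alkyne, `C[C:6]#[C:9]c1ccco1`, and the same azide chain of N7, N1 and N2. They are drawn as `C=CC[N:7]=[N+:1]=[N-:2].C[C:6]#[C:9]c1ccco1>>C=CC[n:7]1[n:1][n:2][c:9](-c2ccco2)[c:6]1C` for the allyl member and `C=C[N:7]=[N+:1]=[N-:2].C[C:6]#[C:9]c1ccco1>>C=C[n:7]1[n:1][n:2][c:9](-c2ccco2)[c:6]1C` for the vinyl member. In each, N7-C6 and N2-C9 form in the same step, and N7, N1, N2, C9 and C6 close into a ring of five atoms that carries the furan ring on C9 and the methyl group on C6. One thing differs: the group on N7. In the vinyl member the carbon-carbon double bond is attached directly to N7; in the allyl member a methylene carbon stands between N7 and that double bond. The varied group sits on an atom that gains a bond, and N2, at the other end of the azide chain, lies two bonds away from N7. How high is the barrier in each member? How long is each new bond at the transition state, and where does each step end?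

The setting, unless another is named: electronic energy, ωB97M-V/def2-TZVP//B3LYP-D3(BJ)/def2-SVP, the gas phase, with a barrier measured from the separated molecules. In the calculation, going from the vinyl member to the allyl member lowers the barrier in electronic energy above the separated molecules at ωB97M-V/def2-TZVP//B3LYP-D3(BJ)/def2-SVP in the gas phase by 1.7 kcal/mol, from 20.4 kcal/mol to 18.7 kcal/mol.

The bond to inspect next is N7-C6, the one that starts at the substituted nitrogen. Here N7-C6 at the transition state of the allyl member, 2.20 Å, is shorter than that bond at the transition state of the vinyl member, 2.24 Å. N2-C9 closes at the other end of the azide chain, on the carbon that bears the furan ring, and there N2-C9 at the transition state of the vinyl member, 2.19 Å, is shorter than that bond at the transition state of the allyl member, 2.23 Å. How far has each new bond come within its own member? By bond order is meant the Wiberg bond order in the IAO basis, at B3LYP-D3(BJ)/def2-SVP. In these terms, N2-C9 and N7-C6 are about equally far along at the transition state of the vinyl member, and at the transition state of the allyl member, N2-C9 and N7-C6 are about equally far along. Compared across the pair, the two members are about the same in the share of its change in bond order that N7-C6 has made and the share of its change in bond order that N2-C9 has made, all at the transition state. As for the position along the path, the transition state is early in both members.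

Each step ends in its ring product, `C=CCn1nnc(-c2ccco2)c1C` for the allyl member and `C=Cn1nnc(-c2ccco2)c1C` for the vinyl member, and the reaction energy in electronic energy between the separate, relaxed molecules of the two sides at ωB97M-V/def2-TZVP//B3LYP-D3(BJ)/def2-SVP in the gas phase for the vinyl member, -72.0 kcal/mol, is higher than that for the allyl member, -75.9 kcal/mol. A second pair of barriers stands beside the first: the barrier in electronic energy above the separated molecules at B3LYP-D3(BJ)/def2-SVP in the gas phase for the allyl member, 12.9 kcal/mol, is lower than that for the vinyl member, 14.3 kcal/mol.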